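The problem as it is set concerns the opening of a four-membered nitrogen ring, `C[N:6]1[C:3](C)=[C:9](O)[C@H:4]1C>>C/[N:6]=[C:3](C)\[C:9](O)=[CH:4]/C`. How high is the barrier of this step, and what is its reaction energy? For the convention of the answer, the level is B3LYP-D3/TZVP in the gas phase and the energies are given in electronic energy, unless something else is named; a barrier is counted from the reactant as the data set optimised it on its own. The RGD1 data set reports no path followed from this saddle point at a DFT level; it assigned the saddle point to this reaction with a trained classifier; the energies, at B3LYP-D3/TZVP, are the set's own, and the bond orders and charges are ours, at B3LYP-D3(BJ)/def2-SVP on the set's geometries. The data set lists this step in the opposite direction: the side told here as the reactant is the one that it lists as the product, and the barrier told here is counted from the data set's own energies of the saddle point and of that side.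

The solution begins with the drawn structures. The reactant `C[C:3]1=[C:9](O)[C@@H:4](C)[N:6]1C` is a ring of four atoms: N6, C3, C9 and C4. N6 carries a methyl group, C3 carries a methyl group, C9 carries the hydroxy group, and C4 carries a methyl group and a hydrogen. In the ring C3 and C9 share a double bond, and the three remaining ring bonds are drawn single. The product `C/[CH:4]=[C:9](O)\[C:3](C)=[N:6]/C` is an open chain of the same four atoms. Setting the two drawings side by side, C4-N6 breaks. C9-C4 rises to a double bond. C9-C3 drops to a single bond. C3-N6 rises to a double bond. One molecule stands on each side, and the reacting atoms at the transition state are the four ring atoms themselves.

Two questions remain that the drawings leave open: how long the breaking bond is at the saddle point, and how much energy the saddle point costs. A forecaster who saw only the structures took up both. The forecaster pictured the step as a four-electron ring opening in which the methyl groups on C4 and N6 would turn in the same sense. It reasoned that the lone pair on nitrogen could feed into the lengthening bond and should weaken it. The forecaster thought that the methyl group on N6 would add slightly to this help. It expected the opening of the small ring to release energy, and it expected the breaking bond to be stretched only a short distance at the transition state. The forecaster argued that this help should be weighed against the intrinsic cost of such an opening, and it expected a barrier set by that balance.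

The geometry comes before the energy. The calculation places C4-N6 at 2.20 Å at the transition state. On this distance: the forecast of 2.05 Å for C4-N6 is 0.15 Å shorter than the calculated value and counts as a hit.

How far the electronic change has come at that distance is a separate question, and it needs a definition: bond orders are Wiberg bond orders in the IAO basis and charges are IAO charges, at B3LYP-D3(BJ)/def2-SVP on the data set's geometries. At the saddle point the calculation gives a C4-N6 bond order of 0.54 at the transition state, and C4-N6 has made 45% of its change in bond order. The three other ring bonds show a C9-C4 bond order of 1.27, a C9-C3 bond order of 1.48 and a C3-N6 bond order of 1.29. The two atoms that part appear as C4 with a charge of -0.11 e and N6 with a charge of -0.29 e. On the position of this picture between the two sides: the saddle point is central.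

Now the energies. For the climb the calculation gives a barrier in electronic energy at B3LYP-D3/TZVP in the gas phase (above the reactant as the data set optimised it on its own) that comes to 42.9 kcal/mol. On the barrier: the blind forecast of 27.0 kcal/mol for the barrier in electronic energy at B3LYP-D3/TZVP in the gas phase (above the reactant as the data set optimised it on its own) lies 15.9 kcal/mol under the calculated value. Between ring and open chain the calculation gives a reaction energy of -18.4 kcal/mol in electronic energy at B3LYP-D3/TZVP in the gas phase (between the molecules of the two sides, each as the data set optimised it on its own). For the back reaction, the closing of the chain to the ring, it gives a 61.3 kcal/mol reverse barrier in electronic energy at B3LYP-D3/TZVP in the gas phase (above the product as the data set optimised it on its own).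

What is shown is limited to three stationary pictures and their energies from one density functional model, with the assignment of the saddle point as described above.

In short: a barrier of 42.9 kcal/mol in electronic energy at B3LYP-D3/TZVP in the gas phase (above the reactant as the data set optimised it on its own); a reaction energy of -18.4 kcal/mol in electronic energy at B3LYP-D3/TZVP in the gas phase (between the molecules of the two sides, each as the data set optimised it on its own).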